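Bonds to follow in `C[S@:7](=[O:1])[C:9](C)(C)[CH2:3]CCC#N>>C[S:7][OH:1].C[C:9](C)=[CH:3]CCC#N`: H3-O1 forms, H3-C3 breaks, C9-S7 breaks. C3-C9 rises to a double bond, and O1-S7 drops to a single bond. Reading the drawing, H3 passes from C3 to O1, and S7 parts from C9, carrying O1 and H3 off in `C[S:7][OH:1]`. O1 stays bonded to S7 on both sides. The carbon skeleton that remains is the alkene `CC(C)=CCCC#N`.

Now the pair. The cyanomethyl member starts from `C[S@:7](=[O:1])[C:9](C)(C)[CH2:3]CCC#N`, the difluoromethyl member from `C[S@@:7](=[O:1])[C:9](C)(C)[CH2:3]CC(F)F`, and the alkene of the second is `C[C:9](C)=[CH:3]CC(F)F`. The front end is the same in both: S7 carries a methyl group and O1, C9 carries two methyl groups and C3, and C3 carries two hydrogens, one of them H3. One change in all: the group at the end of the chain, cyanomethyl in one member, difluoromethyl in the other. Where does it sit? C3 carries a methylene, and that methylene carries the varied group. So the group is bonded to no reacting atom, and one methylene lies between it and C3. C9, S7 and O1 all lie on the other side of C3. The group itself takes part in none of the bonds on my list.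

Questions to keep open. Does a group out there reach the barrier at all? Does the handover of H3 look different between the members? Does the end of the step move?

Now the height of the barrier. The setting, unless another is named: electronic energy, ωB97M-V/def2-TZVP//B3LYP-D3(BJ)/def2-SVP, the gas phase, with a barrier measured from the reactant at its lowest located minimum. From the cyanomethyl member to the difluoromethyl member the barrier in electronic energy above the reactant at its lowest located minimum at ωB97M-V/def2-TZVP//B3LYP-D3(BJ)/def2-SVP in the gas phase goes down by 1.1 kcal/mol, from 34.8 kcal/mol to 33.7 kcal/mol.

Next, each saddle point in turn. By bond order is meant the Wiberg bond order in the IAO basis, by charge the IAO charge, at B3LYP-D3(BJ)/def2-SVP. The reacting atom one methylene away from the change is C3. The next bond to ask about is H3-C3, set against its partner in the transfer, H3-O1. How do the two stand in the cyanomethyl member? H3-C3 and H3-O1 are about equally far along at the transition state of the cyanomethyl member. And with the other group on the chain? H3-C3 and H3-O1 are about equally far along at the transition state of the difluoromethyl member. Where on the path does the saddle point lie? The transition state is central in both members.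

What about C9-S7, the charges on H3, C3, C9, S7 and O1, and how evenly the bonds change? The two members are about the same in the mean share of their change in bond order that the three forming and breaking bonds have made, the charge on H3, the charge on C3, the charge on C9, the charge on S7, the charge on O1 and the synchronicity, all at the transition state.

Where does the step end? The reaction energy in electronic energy between the separate, relaxed molecules of the two sides at ωB97M-V/def2-TZVP//B3LYP-D3(BJ)/def2-SVP in the gas phase for the cyanomethyl member, 16.8 kcal/mol, and that for the difluoromethyl member, 16.3 kcal/mol, are about the same.

One more pair of barriers to set beside the ones above, from the level of the geometries. The barrier in electronic energy above the reactant at its lowest located minimum at B3LYP-D3(BJ)/def2-SVP in the gas phase for the cyanomethyl member, 22.6 kcal/mol, and that for the difluoromethyl member, 21.6 kcal/mol, are about the same.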